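In `C[N:7](O[CH:5]=[CH2:8])[C:2](N)=O>>C[N:7]1O[CH:5]1[CH2:8][C:2](N)=O` the bonds to be made are C2-C8 and N7-C5, and the bond to be broken is N7-C2. A carbon-carbon bond forms, a carbon-nitrogen bond forms, a carbon-nitrogen bond breaks and a carbon-carbon double bond becomes a single bond: this step and the other members of its class, steps that start from one molecule, taken from two public data sets and computed anew, share this pattern of bonds. Membership goes by the changing bonds and by which of them share an atom, not by what else the molecule bears; the largest member has 10 non-hydrogen atoms.

What is the reactant? It is a urea in which one nitrogen, N7, carries a methyl group and an oxygen, and that oxygen carries a vinyl group.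

What sits at the reacting atoms? N7 is bonded to the methyl carbon, the oxygen and the carbonyl carbon C2. C2 bears the carbonyl oxygen and an amino group besides N7. C5 is the vinyl carbon on the oxygen and holds one hydrogen. C8 is the terminal vinyl carbon and holds two hydrogens, and C5-C8 is the double bond.

Which atom ends up on which? The carbonyl carbon C2 passes from N7 to the terminal carbon C8, and N7 binds C5, the carbon on the other side of the oxygen. C5-C8 drops to a single bond.

What is new in the product? It holds a three-membered ring of N7, the oxygen and C5, an oxaziridine. N7 now bears the methyl group and two ring bonds. C5 bears its hydrogen and the methylene C8, which links the ring to C2, now the carbonyl carbon of a primary amide.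

Geometries from B3LYP-D3(BJ)/def2-SVP; on them electronic energies in the gas phase, barriers from the minimum at the reactant end of the path.

-1.9 kcal/mol: by so much this step's barrier moves from B3LYP/def2-SVP, 77.0 kcal/mol, to B3LYP-D3(BJ)/def2-SVP, 75.1 kcal/mol. The 182 steps of its class computed alike show -0.7 kcal/mol in the median for that change, eight of ten between -1.8 kcal/mol and +0.2 kcal/mol: this step lies under the lower end of that span. The class moves by -0.7 kcal/mol in the median, by less than its allowance; on a single step the median may help or not; for a next step of this class computed alike, add the class's median to its barrier at B3LYP/def2-SVP and allow 1.1 kcal/mol either way for the barrier at B3LYP-D3(BJ)/def2-SVP: in the class itself that held for eight of ten or more of the steps. Left as it stands, this step's 77.0 kcal/mol at B3LYP/def2-SVP lies 1.9 kcal/mol from its barrier at B3LYP-D3(BJ)/def2-SVP; with the median added the sum reads 76.3 kcal/mol and misses by 1.2 kcal/mol: outside the allowance. The 182 steps counted include this step.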